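Let us begin with what the forecaster has in front of it: the two drawn structures, the list of bonds that change, the level and the medium. It sees no computed number at all.

The reactant is `CN(O[CH:5](C)[OH:9])[CH:2]=[O:1]` and the product is `CN(O[C:5](C)=[O:9])[CH2:2][OH:1]`. Reading the drawings, two hydrogens move inside one molecule. H5 leaves C5 and ends on the formyl carbon C2; C5-H5 breaks and C2-H5 forms. H9 leaves the hydroxyl oxygen O9 and ends on the carbonyl oxygen O1; O9-H9 breaks and O1-H9 forms. C5-O9 rises to a double bond, and C2-O1 drops to a single bond. The reacting atoms C5, H5, C2, O1, H9 and O9 close a ring of six atoms.

The forecaster reasoned that the formyl group is stabilised by the neighbouring nitrogen lone pair and that giving this up should be costly. It reasoned further that bending two hydrogens into bridging positions in a tight ring, with both carbons rehybridising at once, should add a cost of its own. From these two costs the forecaster inferred its barrier. The forecaster judged that the saddle point should lie late. For H9 the forecaster thought that a proton moving between two oxygens should travel an almost symmetric course. It expected H9 close to the midpoint, a shade closer to the oxygen it is leaving.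

Now we turn to the calculation, and we start with the geometry of the proton. At the reactant end we have an O9-H9 distance of 0.98 Å at the reactant end of the path. The optimised saddle point shows an O9-H9 distance of 1.42 Å at the transition state. The forecast of 1.18 Å for O9-H9 was 0.24 Å too short. On the receiving side of H9, the same structure has an O1-H9 distance of 1.06 Å. For this second distance, the forecast of 1.22 Å for O1-H9 was 0.16 Å too long. The other hydrogen, H5, sits between its two carbons with a C5-H5 distance of 1.38 Å and a C2-H5 distance of 1.48 Å.

Next we ask how high the saddle point stands. One convention beforehand: energies are given in electronic energy at ωB97M-V/def2-TZVP//B3LYP-D3(BJ)/def2-SVP in the gas phase, unless something else is named, and a barrier is counted from the minimum at the reactant end of the path. In the calculation the step has a barrier in electronic energy above the minimum at the reactant end of the path at ωB97M-V/def2-TZVP//B3LYP-D3(BJ)/def2-SVP in the gas phase that comes to 54.5 kcal/mol. The blind forecast of 36.0 kcal/mol for the barrier in electronic energy above the minimum at the reactant end of the path at ωB97M-V/def2-TZVP//B3LYP-D3(BJ)/def2-SVP in the gas phase was 18.5 kcal/mol too low.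

What remains is how far each bond has come at that point. Here charges are IAO charges and bond orders are Wiberg bond orders in the IAO basis, at B3LYP-D3(BJ)/def2-SVP. For the proton pair, O9-H9 has made 73% of its change in bond order at the transition state, and O1-H9 has made 73% of its change in bond order. For the pair around H5, C5-H5 has made 47% of its change in bond order, and C2-H5 has made 43% of its change in bond order. Over the whole set, on average the four forming and breaking bonds stand at 59% of their change in bond order. As to where the saddle point lies on the path, the blind forecast that the transition state would be late does not hold: the transition state is central.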